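`N#CCC[C:7](CCC#N)=[O+:2][O-:3].[OH2:4]`

Look for the bonds that have to be made and broken, C7-O4, O3-H4 and O4-H4, in this reaction: `N#CCC[C:7](CCC#N)=[O+:2][O-:3].[OH2:4]>>N#CCC[C:7](CCC#N)([O:2][OH:3])[OH:4]`. The step drawn here, read from left to right, is an addition of the O-H bond of a single water or alcohol molecule across a carbonyl oxide, computed in the gas phase. What do you have on the left? Two molecules. One is the carbonyl oxide, a chain of the three atoms C7, O2 and O3, drawn with a double bond C7-O2, a positive formal charge on O2 and a negative formal charge on O3. The other is water, with O4 as its oxygen and H4 as the one of its two hydrogens that reacts. What sits on C7? Two identical chains, each made of two methylene units and ending in a cyano group. And on the right? One molecule, holding every atom of the two on the left. Which bonds are new there? C7-O4 forms, and it joins the water oxygen to the carbon of the carbonyl oxide. O3-H4 forms as well, and O3 becomes the end of a hydroperoxy group attached to C7 through O2. Which bond is gone? O4-H4 breaks, and O4 keeps one hydrogen as a hydroxyl group on C7. What becomes of the drawn double bond and the two charges? C7-O2 drops to a single bond, and O2 and O3 carry no formal charge on the right. The class is one in which two molecules become one; everything here is at B3LYP-D3(BJ)/def2-SVP in the gas phase, the geometries and harmonic frequencies too; the two reaction energies told here are taken between the separate, relaxed molecules of the two sides, as the product side's energy less the reactant side's. This step's reaction energy: -49.2 kcal/mol in electronic energy, -44.6 kcal/mol with zero-point energy; the correction is +4.6 kcal/mol. Every vibration keeps some energy even at absolute zero, its zero-point energy; one molecule made from two has more vibrations than the two had together. Taking every class together, over 22,029 computed steps in which two molecules become one, none larger than 28 non-hydrogen atoms, the corrections have their median at +4.5 kcal/mol; +3.4 kcal/mol to +5.6 kcal/mol holds four in five; without a class to go by, the estimate is the electronic reaction energy plus 4.5 kcal/mol, give or take 1.1 kcal/mol. That margin comes from the classes counted, most of them cycloadditions, and holds less often outside them. For the 95 steps counted in this class alone the correction has a median of +3.7 kcal/mol and spans +2.9 kcal/mol to +4.9 kcal/mol in four cases of five; this step lies inside that range. With the class known, add 3.7 kcal/mol to a further step's electronic reaction energy to get the one with zero-point energy, with a margin of 1.2 kcal/mol, that range's farthest reach from its median; what the margin covers is the correction's spread, not the error of a reaction energy. Worked on this step, the rule by the count of molecules gives -44.7 kcal/mol; computed: -44.6 kcal/mol; 0.1 kcal/mol apart, inside the count's margin of 1.1 kcal/mol. By the class's median, -49.2 kcal/mol plus 3.7 kcal/mol, the estimate for this step is -45.5 kcal/mol: a gap of 0.9 kcal/mol to the computed -44.6 kcal/mol, inside the class's margin of 1.2 kcal/mol; on this step the rule by the count of molecules is the closer of the two.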